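Let us put on the board what the forecaster could see: the reactant `Clc1ccc(/[CH:6]=[CH:5]/[CH2:9][O:1][C:3]#[N:8])cc1`, the product `Clc1ccc([C@@H:6]([N:8]=[C:3]=[O:1])[CH:5]=[CH2:9])cc1`, the bonds that change, and the method. It saw no energy, no length, no bond order.

We read the drawing ourselves. O1 carries the cyano group, C3 and N8, and is joined to the methylene carbon C9. C9 leads through C5 to C6, and C6 carries the para-chlorophenyl ring. In the product N8 is bonded to C6 and O1 is the outer end of the isocyanate group. The N8-C6 bond forms and the O1-C9 bond breaks. C9-C5 and O1-C3 rise to double bonds, C5-C6 drops to a single bond, and C3-N8 drops from a triple to a double bond. The atoms O1, C3, N8, C6, C5 and C9 make up a ring of six at the transition state.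

Now the reasoning of the forecast. The forecaster reasoned that the cyanate oxygen should leave carbon readily, that the cyano nitrogen should be a good nucleophilic end, and that the isocyanate should be strongly favoured. It thought that the aryl group would cost something through the conjugation lost with the alkene, but that it would also stabilise positive charge building at C6. The forecaster judged the chlorine too remote to matter. From all this it expected a barrier that would be easy to cross. For the geometry the forecaster pictured a dissociative ring, in which the breaking bond would already be stretched and the forming bond would still be long. The forecaster assumed that making and breaking would both be about midway, and that the favourable product would not shift the structure, so the transition state should be central.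

We turn to the calculation, and we begin with geometry. The oxygen starts with an O1-C9 distance of 1.48 Å at the reactant end of the path, and the optimised saddle point has an O1-C9 distance of 2.10 Å at the transition state. On that bond, the forecast of 1.95 Å for O1-C9 was 0.15 Å too short, which counts as a hit. Across the ring we find an N8-C6 distance of 2.52 Å, against an N8-C6 distance of 1.45 Å at the product end of the path. The blind forecast of 2.25 Å for N8-C6 at the transition state was 0.27 Å too short.

Next the height of the saddle point, and a convention for it: unless something else is named, an energy here is an electronic energy at PBE0-D3(BJ)/def2-SVP on geometries from B3LYP-D3(BJ)/def2-SVP in the gas phase, and a barrier is counted from the minimum at the reactant end of the path. The climb comes out as a barrier in electronic energy above the minimum at the reactant end of the path at PBE0-D3(BJ)/def2-SVP//B3LYP-D3(BJ)/def2-SVP in the gas phase that comes to 16.7 kcal/mol. For this energy, the blind forecast of 22.0 kcal/mol for the barrier in electronic energy above the minimum at the reactant end of the path at PBE0-D3(BJ)/def2-SVP//B3LYP-D3(BJ)/def2-SVP in the gas phase was 5.3 kcal/mol too high.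

What remains is where the saddle point lies between the two ends. A word on the quantities we use: the bond orders are of Wiberg's kind, in the IAO basis and the charges are IAO charges, at B3LYP-D3(BJ)/def2-SVP. For the breaking bond, O1-C9 has covered 65% of the way to its product bond order at the transition state, and for the forming one, N8-C6 has covered 15% of the way to its product bond order. On average the two forming and breaking bonds stand at 40% of their change in bond order. As to its place on the path, the blind forecast that the transition state would be central does not hold: this is an early transition state.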